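Student: when someone quotes "the barrier" for `O=[C:4]=[CH:8]Br` adding to `[O:3]=[CH:2]C(F)(F)F`, which number do they mean?

Tutor: Let us begin with the drawings, and then we can take your question one step at a time. In the first molecule, C4 carries a terminal oxygen through a double bond and is double-bonded to C8. C8 carries the bromine and a hydrogen. In the second molecule, C2 carries the trifluoromethyl group and a hydrogen and is double-bonded to O3. The drawn product `O=[C:4]1[O:3][C@@H:2](C(F)(F)F)[C@H:8]1Br` has a four-membered ring made of C4, C8, C2 and O3. C8-C2 forms, and C4-O3 forms as well. C8-C4 drops to a single bond, and C2-O3 drops to a single bond.

So what can we ask? How high is the saddle point on the way to that ring? And which kind of energy stands behind a quoted figure? Let us fix the ground rules before any energy appears. The level is ωB97M-V/def2-TZVP//B3LYP-D3(BJ)/def2-SVP in the gas phase and the energies are given in electronic energy, unless something else is named; a barrier is counted from the separated molecules. On that convention, the step has a barrier in electronic energy above the separated molecules at ωB97M-V/def2-TZVP//B3LYP-D3(BJ)/def2-SVP in the gas phase that comes to 16.7 kcal/mol.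

Every figure from here on belongs to that one saddle point, and we change only the kind of energy. Bring in the zero-point energy, and the step has a barrier in electronic energy with zero-point energy above the separated molecules at ωB97M-V/def2-TZVP//B3LYP-D3(BJ)/def2-SVP in the gas phase that comes to 17.9 kcal/mol. Turn to enthalpy, and the calculation places a barrier in enthalpy above the separated molecules at ωB97M-V/def2-TZVP//B3LYP-D3(BJ)/def2-SVP in the gas phase that comes to 17.2 kcal/mol.

The free energy of activation is the difference in Gibbs free energy between the saddle point and the separated reactants in their standard state. With every mode treated harmonically, the step has a barrier in free energy (harmonic, 1 atm) above the separated molecules at ωB97M-V/def2-TZVP//B3LYP-D3(BJ)/def2-SVP in the gas phase that comes to 30.8 kcal/mol. Put as a shift, going from electronic energy to free energy (harmonic, 1 atm) at B3LYP-D3(BJ)/def2-SVP in the gas phase raises the barrier, counted from the separated molecules, by 14.1 kcal/mol.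

What happens when we handle the low modes differently? Treated after Grimme, they give a barrier in free energy (low modes after Grimme, 1 atm) above the separated molecules at ωB97M-V/def2-TZVP//B3LYP-D3(BJ)/def2-SVP in the gas phase that comes to 31.4 kcal/mol.

The remaining choice is the standard state. With the low modes still treated after Grimme, the step has a barrier in free energy (low modes after Grimme, 1 M) above the separated molecules at ωB97M-V/def2-TZVP//B3LYP-D3(BJ)/def2-SVP in the gas phase that comes to 29.5 kcal/mol. Back with the harmonic modes, the same saddle point has a barrier in free energy (harmonic, 1 M) above the separated molecules at ωB97M-V/def2-TZVP//B3LYP-D3(BJ)/def2-SVP in the gas phase that comes to 28.9 kcal/mol.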